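The forecaster could see the structures, the bonds that change, the level, the medium and what was asked; it saw no number of the calculation. The reaction as drawn is `C[C:1](C)=[N+:2]=[N-:7].CCC/[CH:5]=[CH:8]/C>>CCC[C@@H:5]1[C:1](C)(C)[N:2]=[N:7][C@H:8]1C`. As drawn, from left to right, this step is a 1,3-dipolar cycloaddition of a diazo compound to an alkene. Partner A is `C[C:1](C)=[N+:2]=[N-:7]`, which bears C1, N2 and N7, and partner B is `C/[CH:8]=[CH:5]/CCC`, which bears C5 and C8. C1 carries two methyl groups and is joined to N2, which is joined to the terminal N7. In partner B, C5 carries a propyl chain and C8 a methyl group, and the two carbons share a double bond. Two bonds form, C1-C5 and N7-C8, and they close a five-membered ring of C1, N2, N7, C8 and C5. In that ring C5-C8 drops to a single bond, C1-N2 drops to a single bond, and N2 and N7 are drawn with a double bond.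

The forecaster reasoned that the two methyl groups would make C1 the nucleophilic end of the dipole. It expected C1-C5 to bond more tightly than N7-C8, with both contacts still long against the final bonds. The forecaster thought that the methyl groups on C1 and the propyl chain on C5 would keep the C1-C5 contact from being very short. The forecaster judged that an unactivated alkene would be a poor electronic match for a nucleophilic dipole. The barrier from the weakly bound complex should still include the loss of planarity in both partners and the cost of the methyl groups on C1. The forecaster concluded that neither bond would be more than partly made and that the transition state would be central.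

The computed saddle point has C1-C5 at 2.30 Å at the transition state. The forecast of 2.30 Å for C1-C5 was exactly right, which counts as a hit. On the nitrogen side, the calculation finds N7-C8 at 2.25 Å. The forecast of 2.40 Å for N7-C8 was 0.15 Å too long, which counts as a hit. The closed ring ends with C1-C5 at 1.55 Å at the product end of the path and N7-C8 at 1.49 Å.

By bond order is meant the Wiberg bond order in the IAO basis, by charge the IAO charge, at B3LYP-D3(BJ)/def2-SVP. How far have the new bonds come by the saddle point? The optimised structure shows a C1-C5 bond order of 0.33 at the transition state and an N7-C8 bond order of 0.30. The bonds inherited from the partners stand at a C1-N2 bond order of 1.25, a C5-C8 bond order of 1.56 and an N2-N7 bond order of 2.25. C1-C5 has covered 34% of the way to its product bond order, and N7-C8 has covered 31% of the way to its product bond order. On average the two forming bonds stand at 33% of their change in bond order. The blind forecast that the transition state would be central does not hold: this is an early transition state. At the transition state, C1-C5 and N7-C8 are about equally far along. Along the path C1-C5 and N7-C8 change together, and the path has a single stage.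

As for charge, partner A has given up 0.07 e of charge at the transition state, and partner B has taken up 0.07 e of charge at the transition state. For the frontier orbitals of the partners, the gap from the HOMO of partner B to the LUMO of partner A at B3LYP-D3(BJ)/def2-SVP, 5.6 eV, is smaller than the gap from the HOMO of partner A to the LUMO of partner B at B3LYP-D3(BJ)/def2-SVP, 6.0 eV.

Energies come next: unless the sentence names something else, read every energy as free energy (low modes after Grimme, 1 M) at ωB97M-V/def2-TZVP on geometries from B3LYP-D3(BJ)/def2-SVP in the gas phase and every barrier as measured from the complex of the two partners. The distortion of the partners and their interaction frame the climb: the electronic distortion energy of partner A at B3LYP-D3(BJ)/def2-SVP in the gas phase, 19.0 kcal/mol, is larger than that of partner B, 8.7 kcal/mol. Set against this stands an electronic interaction energy of -16.0 kcal/mol between the two distorted partners at the transition state at B3LYP-D3(BJ)/def2-SVP in the gas phase. The whole path closes on a reaction energy of -31.2 kcal/mol at ωB97M-V/def2-TZVP//B3LYP-D3(BJ)/def2-SVP in the gas phase, in free energy (low modes after Grimme, 1 M), between the minima at the two ends of the path. The climb itself comes last. Level after level on the same structures (the saddle point and the minima on both sides, from B3LYP-D3(BJ)/def2-SVP), the barrier in free energy (low modes after Grimme, 1 M) above the complex of the two partners in the gas phase reads 19.9 kcal/mol at B3LYP-D3(BJ)/def2-SVP, 21.1 kcal/mol at B3LYP-D3(BJ)/def2-TZVP, 23.2 kcal/mol at M06-2X/def2-TZVP, 22.4 kcal/mol at ωB97X-D/6-311+G(d,p) and 21.7 kcal/mol at ωB97M-V/def2-TZVP. The blind forecast of 26.0 kcal/mol for the barrier in free energy (low modes after Grimme, 1 M) above the complex of the two partners at ωB97M-V/def2-TZVP//B3LYP-D3(BJ)/def2-SVP in the gas phase was 4.3 kcal/mol too high.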